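The ring of atoms in which the bonds change is the one drawn on the reactant side of this reaction: `C[C@@H:4]1[C:7](=O)[NH:5][C@@H:1]1C>>C/[CH:4]=[CH:1]\C.O=[C:7]=[NH:5]`. A carbon-carbon bond breaks, a carbon-nitrogen bond breaks, a carbon-carbon single bond becomes a double bond and a carbon-nitrogen single bond becomes a double bond: this step and the other members of its class, steps that start from one molecule, taken from two public data sets and computed anew, share this pattern of bonds. Of a structure only the changing bonds, and which of them have an atom in common, decide on membership; 9 non-hydrogen atoms is the largest member's size.

The reactant, `C[C@@H:4]1[C:7](=O)[NH:5][C@@H:1]1C`, is a cyclic amide with a ring of four atoms, made up of C1, C4, C7 and N5 in that order. C7 is the carbonyl carbon and carries the oxygen by a double bond. N5, the amide nitrogen, carries one hydrogen. C1, the neighbour of the nitrogen, and C4, the neighbour of the carbonyl carbon, are both stereocentres, and each carries one methyl group and one hydrogen. The ring holds four bonds, and all four of them change in this step. C4-C7 breaks and C1-N5 breaks, on opposite sides of the ring, so the ring opens into two fragments. C1-C4 rises to a double bond, and N5-C7 rises to a double bond. One molecule gives two: `C/[CH:4]=[CH:1]\C`, a butene with its two methyl groups drawn cis across the new double bond, and `O=[C:7]=[NH:5]`, isocyanic acid, in which C7 now bears a double bond to N5 beside the one to oxygen.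

The two barriers told here count from the minimum at the reactant end of the path; in this class one molecule passes through the saddle point; all at B3LYP-D3(BJ)/def2-SVP, geometries and harmonic frequencies too, as an ideal gas at 298.15 K and 1 atm. A free energy of activation holds more than the electronic barrier: the changes in zero-point energy and thermal enthalpy, and the entropy change times minus the temperature. This step's barrier goes from 49.2 kcal/mol in electronic energy to 45.7 kcal/mol in free energy: by -3.5 kcal/mol. A lone molecule gives up neither its translation nor much of its rotation on the way up, so the entropy term stays small: -1.1 kcal/mol. Four in five of 77 counted steps of the class show a correction from -4.7 kcal/mol to -2.2 kcal/mol, median -3.5 kcal/mol; this step's correction lies inside that range. For a further step of the class: its electronic barrier less 3.5 kcal/mol, margin 1.3 kcal/mol: enough in at least four of five counted steps. 49.2 kcal/mol less 3.5 kcal/mol leaves 45.7 kcal/mol; computed: 45.7 kcal/mol; the gap, 0.0 kcal/mol, lies inside the margin.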